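I start with what is drawn. In `[CH2:7]=[CH:3][CH:8]=[O:1]` the chain runs C7, C3, C8, O1: a terminal methylene at C7, an aldehyde oxygen at O1. In `C1C[CH:4]=[CH:9]1` the double bond C9-C4 sits inside a four-membered ring, flanked by two ring methylenes. The product is `C1C[C@@H:4]2[O:1][CH:8]=[CH:3][CH2:7][C@H:9]12`. C7-C9 forms and O1-C4 forms. C7-C3 drops to a single bond, C8-O1 drops to a single bond, C9-C4 drops to a single bond, and C3-C8 rises to a double bond. At the transition state the reacting atoms form a ring of six atoms, exo.

What would one expect from that alone? The forecaster reasoned that a plain hydrocarbon alkene offers no pronounced polarity to help the barrier. It reasoned that the small ring lifts the alkene's ground state and should make it react more easily than an open-chain alkene. The forecaster thought that giving up the carbonyl double bond would cost some of the energy release, and it expected the small ring's carbons to give some back.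

Now I need an energy, and a convention before it: what follows is electronic energy at ωB97M-V/def2-TZVP on geometries from B3LYP-D3(BJ)/def2-SVP in the gas phase wherever nothing else is named, with each barrier counted from the separated molecules. The saddle point then stands at a barrier of 21.4 kcal/mol in electronic energy above the separated molecules at ωB97M-V/def2-TZVP//B3LYP-D3(BJ)/def2-SVP in the gas phase. On that height, the blind forecast of 23.0 kcal/mol for the barrier in electronic energy above the separated molecules at ωB97M-V/def2-TZVP//B3LYP-D3(BJ)/def2-SVP in the gas phase lies 1.6 kcal/mol over the calculated value and counts as a hit. The product side comes as a -36.0 kcal/mol reaction energy in electronic energy between the separate, relaxed molecules of the two sides at ωB97M-V/def2-TZVP//B3LYP-D3(BJ)/def2-SVP in the gas phase. The blind forecast of -27.0 kcal/mol for the reaction energy in electronic energy between the separate, relaxed molecules of the two sides at ωB97M-V/def2-TZVP//B3LYP-D3(BJ)/def2-SVP in the gas phase lies 9.0 kcal/mol over the calculated value.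

I go on through the kinds of energy. Next I find a barrier of 23.4 kcal/mol in electronic energy with zero-point energy above the separated molecules at ωB97M-V/def2-TZVP//B3LYP-D3(BJ)/def2-SVP in the gas phase. Then comes a barrier of 22.3 kcal/mol in enthalpy above the separated molecules at ωB97M-V/def2-TZVP//B3LYP-D3(BJ)/def2-SVP in the gas phase. The harmonic treatment yields a barrier of 35.8 kcal/mol in free energy (harmonic, 1 atm) above the separated molecules at ωB97M-V/def2-TZVP//B3LYP-D3(BJ)/def2-SVP in the gas phase. With the low modes treated separately I get a barrier of 35.9 kcal/mol in free energy (low modes after Grimme, 1 atm) above the separated molecules at ωB97M-V/def2-TZVP//B3LYP-D3(BJ)/def2-SVP in the gas phase. The standard state of a free energy for dissolved species is a concentration of one mole per litre, whereas a gas is referred to a pressure of one atmosphere. Switching to it leaves a barrier of 34.0 kcal/mol in free energy (low modes after Grimme, 1 M) above the separated molecules at ωB97M-V/def2-TZVP//B3LYP-D3(BJ)/def2-SVP in the gas phase.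

Same geometries, other levels: on the geometries optimised at B3LYP-D3(BJ)/def2-SVP, the saddle point's and those of the minima on both sides, the barrier in electronic energy above the separated molecules in the gas phase comes to 14.7 kcal/mol at B3LYP-D3(BJ)/def2-SVP, 19.6 kcal/mol at M06-2X/6-311+G(d,p), 21.0 kcal/mol at M06-2X/def2-TZVP, 16.0 kcal/mol at PBE0-D3(BJ)/def2-TZVP and 21.4 kcal/mol at ωB97M-V/def2-TZVP. Against the geometry's own level, in electronic energy in the gas phase, the change from B3LYP-D3(BJ)/def2-SVP to M06-2X/def2-TZVP//B3LYP-D3(BJ)/def2-SVP raises the barrier, counted from the separated molecules, by 6.2 kcal/mol. Likewise, in electronic energy in the gas phase, the change from B3LYP-D3(BJ)/def2-SVP to PBE0-D3(BJ)/def2-TZVP//B3LYP-D3(BJ)/def2-SVP raises the barrier, counted from the separated molecules, by 1.3 kcal/mol.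

Media come at the end. For toluene, going from the gas phase to the SMD (solvation model based on density) continuum model of toluene at B3LYP-D3(BJ)/def2-SVP, in electronic energy, raises the barrier, counted from the separated molecules, by 1.4 kcal/mol. For acetonitrile, going from the gas phase to the SMD (solvation model based on density) continuum model of acetonitrile at B3LYP-D3(BJ)/def2-SVP, in electronic energy, raises the barrier, counted from the separated molecules, by 1.6 kcal/mol.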